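`[H]/[N:4]=[C:2]1/N=C[C-:9]=[O+:8]1`

Student: How does this five-membered ring manage to close two new bonds onto one carbon, and what does it cost along the way?

Tutor: Begin with the bonds that have to be made. C2-C9 forms and C9-N4 forms, and as drawn no bond breaks. The reactant is `[H]/[N:4]=[C:2]1/N=C[C-:9]=[O+:8]1`, the product `C1=N[C:2]23[C:9]1([NH:4]2)[O:8]3`. In the reactant, C2 and C9 are both ring atoms and both are bonded to O8, which carries the formal positive charge; C9 carries the formal negative charge. N4 stands outside the ring, joined to C2 by a double bond, and it bears the hydrogen. In the product both formal charges are gone. The C2-N4 bond drops to a single bond, and the C9-O8 bond drops to a single bond. Now count the small rings. C2, C9 and O8 make one three-membered ring, and C2, C9 and N4 make a second one. C9 is the atom that both new bonds reach, and the three reacting atoms C2, C9 and N4 are the ring of the transition state.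

That leaves us with questions. Where on the path does the transition state lie? How high is it? And where do the two new contacts stand at the top, and again near the product end?

Two conventions are needed for what comes: the charges are IAO charges and the bond orders are of Wiberg's kind, in the IAO basis. For the energies, unless something else is named, an energy here is an electronic energy at B3LYP-D3(BJ)/def2-SVP in the gas phase, and a barrier is counted from the minimum at the reactant end of the path.

Start with the manner of the change: along the path the bonds change in one stage. As for the location of the top, the transition state lies at 64% of the stretch of the path in which the bonds change, and judged by how far the bond changes have come, the transition state is central.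

At that point, look at the triangle of C2, C9 and N4, at the two distances to C9 and at the bond orders that go with them. The calculation gives that at 64% of the stretch of the path in which the bonds change the electronic energy at B3LYP-D3(BJ)/def2-SVP in the gas phase is 74.4 kcal/mol above the minimum at the reactant end of the path, with C2-C9 at 1.68 Å (bond order 0.52), C9-N4 at 1.94 Å (0.51).

Each new bond also has its own midpoint on the path. According to the calculation, C2-C9 is half changed at 48% of the stretch of the path in which the bonds change, and C9-N4 is half changed at 66% of that stretch.

Next, move to the product end and look at the same two distances once more, this time asking how the energy there stands against the reactant minimum. The calculation gives that at 96% of the stretch of the path in which the bonds change the electronic energy at B3LYP-D3(BJ)/def2-SVP in the gas phase is 67.6 kcal/mol above the minimum at the reactant end of the path, with C2-C9 at 1.58 Å (bond order 0.72), C9-N4 at 1.56 Å (0.88).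

What remains is the height of the step as a whole. For the path itself the calculation gives a barrier of 74.4 kcal/mol in electronic energy above the minimum at the reactant end of the path at B3LYP-D3(BJ)/def2-SVP in the gas phase. On the same geometries, the second treatment gives a barrier of 68.0 kcal/mol in electronic energy above the minimum at the reactant end of the path at ωB97M-V/def2-TZVP//B3LYP-D3(BJ)/def2-SVP in the gas phase.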